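Follow the step `COC/[C:8]([C:7](C(F)(F)F)=[O:3])=[C:2](\C)[O:5][C:4](C)=O>>COC/[C:8](=[C:7](\C(F)(F)F)[O:3][C:4](C)=O)[C:2](C)=[O:5]` along its path: where does its transition state lie, and how high is its barrier?

At the reactant end of the path stands `COC/[C:8]([C:7](C(F)(F)F)=[O:3])=[C:2](\C)[O:5][C:4](C)=O`. The acetyl group is bonded through its carbonyl carbon C4 to O5. O5 stands on C2, which also bears a methyl group and is double bonded to C8. C8 carries the methoxymethyl group and is joined by a single bond to C7. C7 bears the trifluoromethyl group and is double bonded to O3, an oxygen that holds no acetyl group in this structure.

The drawn product is `COC/[C:8](=[C:7](\C(F)(F)F)[O:3][C:4](C)=O)[C:2](C)=[O:5]`. There the acetyl group stands on O3, C7 keeps the trifluoromethyl group and is double bonded to C8, and C2 keeps its methyl group and is double bonded to O5. Read from the two drawings, O3-C4 forms and O5-C4 breaks. C2-O5 rises to a double bond, C8-C2 drops to a single bond, C7-C8 rises to a double bond and O3-C7 drops to a single bond.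

The step drawn here, read from left to right, is a 1,5-shift of an acyl group between the two oxygens of an enol ester of a 1,3-dicarbonyl compound.

Following the path calls for two conventions. Here unless something else is named, an energy here is an electronic energy at B3LYP-D3(BJ)/def2-SVP in the gas phase, and a barrier is counted from the minimum at the reactant end of the path. By bond order is meant the Wiberg bond order in the IAO basis, by charge the IAO charge.

The atom to look at on the way up is C4, with its distances to O3 and to O5. In the calculation, at 50% of the stretch of the path in which the bonds change the electronic energy at B3LYP-D3(BJ)/def2-SVP in the gas phase is 11.9 kcal/mol above the minimum at the reactant end of the path, with O3-C4 at 1.77 Å (bond order 0.43), O5-C4 at 1.75 Å (0.46).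

Where does the transition state lie? The transition state comes at 51% of the stretch of the path in which the bonds change.

How high is the barrier? The calculation finds a barrier in electronic energy above the minimum at the reactant end of the path at B3LYP-D3(BJ)/def2-SVP in the gas phase that comes to 11.9 kcal/mol, and beside it stands a barrier in electronic energy above the minimum at the reactant end of the path at ωB97M-V/def2-TZVP//B3LYP-D3(BJ)/def2-SVP in the gas phase that comes to 14.1 kcal/mol.

The path runs in one stage.

How far has the change in bond order gone at the transition state? The two forming and breaking bonds have made 50% of their change in bond order at the transition state, on average: by that measure (under 40% early, over 60% late) it is central; where it lies on the way, in per cent of the stretch, is another measure.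

The path goes on, and C4 with its distances to O3 and O5 remains the place to look. Then, in the calculation, at 74% of the stretch of the path in which the bonds change the electronic energy at B3LYP-D3(BJ)/def2-SVP in the gas phase is 5.9 kcal/mol above the minimum at the reactant end of the path, with O3-C4 at 1.48 Å (bond order 0.80), O5-C4 at 2.10 Å (0.14).

At 74% of that stretch the path is not yet at its end: the energy there lies 5.8 kcal/mol above the minimum at the product end of the path. The step has a reaction energy in electronic energy between the minima at the two ends of the path at B3LYP-D3(BJ)/def2-SVP in the gas phase that comes to 0.1 kcal/mol.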